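`[cH:9]1[cH:4][n:7][n:11][cH:1][n:8]1.C[C:5](C1CC1)=[CH2:2]>>C[C@:5]1(C2CC2)[C@H:4]2[CH:9]=[N:8][C@H:1]([N:11]=[N:7]2)[CH2:2]1`

`[cH:9]1[cH:4][n:7][n:11][cH:1][n:8]1.C[C:5](C)=[CH2:2]>>C[C:5]1(C)[C@H:4]2[CH:9]=[N:8][C@H:1]([N:11]=[N:7]2)[CH2:2]1`

Read from left to right, both reactions drawn here are of one class: each is a Diels-Alder reaction of an azine with an alkene or allene.

The single change between the two structures is one group on C5: the cyclopropyl member carries a cyclopropyl ring there, and the methyl member carries a methyl group in that spot. Everything else in the drawings is the same in both. The azine partner is a six-membered ring of three carbons, C1, C4 and C9, and three nitrogens, N7, N8 and N11; N7 and N11 are neighbours, and C1 and C4 stand opposite each other in the ring. The alkene partner has a methylene end, C2, double-bonded to C5, and C5 also holds a methyl group in both members. Two new bonds form between the partners: C4-C5 and C1-C2. As drawn, no bond breaks. C5-C2 drops to a single bond. Inside the ring, C4-N7, N11-C1, C9-C4 and C1-N8 drop to single bonds, while N7-N11 and C9-N8 rise to double bonds. The changed group sits directly on a reacting atom, C5, which takes on the new bond to C4. Each product is a bicyclic molecule with C1 and C4 as bridgeheads, linked by three two-atom bridges: C5-C2, N7-N11 and C9-N8.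

The two barriers have the same kind of zero: the separated molecules; the level B3LYP-D3(BJ)/def2-SVP and the gas phase apply to every barrier here; no lower barrier is named where the two lie within 1.0 kcal/mol; each structure is optimised at B3LYP-D3(BJ)/def2-SVP, and the harmonic frequencies are computed on it at the same level; the free energies are for 298.15 K, each molecule taken as an ideal gas at 1 atm; at the saddle point the two molecules move as one: of two molecules' translation and rotation only one molecule's is left, and the free energy counts that loss where the electronic energy does not.

In electronic energy the calculation gives 15.3 kcal/mol for the cyclopropyl member and 16.8 kcal/mol for the methyl member: the cyclopropyl member has the lower barrier, by 1.5 kcal/mol.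

For the cyclopropyl member the barrier in free energy is 30.9 kcal/mol, for the methyl member it is 31.7 kcal/mol; at 0.8 kcal/mol apart the two are too close to call.

Between electronic energy and free energy the two barriers move by +15.6 kcal/mol (the cyclopropyl member) and +14.9 kcal/mol (the methyl member): the gap (the methyl member's barrier less the cyclopropyl member's) goes from +1.5 kcal/mol to +0.8 kcal/mol and so moves by 0.7 kcal/mol.

With 319 pairs of 277 reactions of this class counted, a single barrier moves by a median of 15.9 kcal/mol, the gap of a pair by a median of 0.6 kcal/mol, signs left aside; eight of ten gaps stay within 1.1 kcal/mol; of the 193 pairs whose gap is called in electronic energy, the order in free energy is the same in 157, the reverse in none and too close to call in 36; the class's count takes in this pair too.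

Turning to a further pair of the class, the gap in free energy is usually found within 1.1 kcal/mol of the gap in electronic energy; a barrier by itself moves by 15.9 kcal/mol in the median, at least twice as far as a gap (0.6 kcal/mol); how true the harmonic treatment is lies outside these numbers.

With 0.7 kcal/mol, the move of this pair's gap lies within the allowance of 1.1 kcal/mol; the order of the two is called in electronic energy and too close to call in free energy.

How often such an estimate holds was counted on some computed cases of the class; for further cases it may hold less often.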